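I start where the forecaster started: a three-nitrogen chain meets an alkene that carries an amide group. The forecaster thought of a ring closure in which both new bonds are made at one saddle point. The forecaster reasoned that the amide group would pull down the empty orbital of the alkene and that the carbon remote from the carbonyl would be the electrophilic site. It mistook the terminal nitrogen for the nucleophilic end of the chain, which in an azide is the substituted nitrogen. On that premise, the forecaster expected the bond from the terminal nitrogen to be tighter at the saddle point. The other new bond was expected to stay longer and softer, since the forecaster pictured the isopropyl group and the amide group pressing on each other there. On the energy, the forecaster argued that the nitrogen chain would have to bend and give up part of its stabilisation. It expected the climb to lie in the usual range for additions of this kind. As to the place of the saddle point, a central one was expected, with both bonds still long.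

Now I read the structures for myself. I fix the names: partner A is `CC(C)[N:2]=[N+:9]=[N-:4]`, which bears N2, N4 and N9, and partner B is `[CH2:3]=[CH:6]C(N)=O`, which bears C3 and C6. The whole change is `CC(C)[N:2]=[N+:9]=[N-:4].NC(=O)[CH:6]=[CH2:3]>>CC(C)[N:2]1[N:9]=[N:4][CH2:3][C@H:6]1C(N)=O`. N2 carries the isopropyl group. C6 carries the amide group. C3 is the methylene end. N2-C6 forms. N4-C3 forms. The product `CC(C)N1N=NC[C@H]1C(N)=O` holds a ring of five atoms, made of three nitrogens and two carbons. I commit to that map and move on.

What do the two new bonds look like at the saddle point? I take them one at a time. For the bond at the substituted nitrogen, the optimised structure has an N2-C6 distance of 2.13 Å at the transition state. On this length, the forecast of 2.32 Å for N2-C6 was 0.19 Å too long. Next I take the bond at the terminal nitrogen, where the geometry shows an N4-C3 distance of 2.10 Å. The forecast of 2.14 Å for N4-C3 was 0.04 Å too long, which counts as a hit.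

How high is the climb? I need a convention here, and I state it once: what follows is electronic energy at PBE0-D3(BJ)/def2-TZVP on geometries from B3LYP-D3(BJ)/def2-SVP in the gas phase wherever nothing else is named, with each barrier counted from the separated molecules. I look at the cost of shape. In the calculation, the electronic distortion energy of partner A at B3LYP-D3(BJ)/def2-SVP in the gas phase, 22.4 kcal/mol, is larger than that of partner B, 8.2 kcal/mol. Against that cost stands an electronic interaction energy of -19.9 kcal/mol between the two distorted partners at the transition state at B3LYP-D3(BJ)/def2-SVP in the gas phase. At the geometry's own level this gives a barrier in electronic energy above the separated molecules at B3LYP-D3(BJ)/def2-SVP in the gas phase that comes to 10.6 kcal/mol. The refined energy yields a barrier in electronic energy above the separated molecules at PBE0-D3(BJ)/def2-TZVP//B3LYP-D3(BJ)/def2-SVP in the gas phase that comes to 14.2 kcal/mol. Regarding that height, the blind forecast of 20.5 kcal/mol for the barrier in electronic energy above the separated molecules at PBE0-D3(BJ)/def2-TZVP//B3LYP-D3(BJ)/def2-SVP in the gas phase was 6.3 kcal/mol too high.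

Where along the way does the saddle point sit? I need a measure of the bonds, and one more definition: by bond order is meant the Wiberg bond order in the IAO basis, by charge the IAO charge, at B3LYP-D3(BJ)/def2-SVP. For the two bonds in turn, N2-C6 has made 34% of its change in bond order at the transition state, and N4-C3 has made 40% of its change in bond order. I note the mean as well: on average the two forming bonds stand at 37% of their change in bond order. As for the position, the blind forecast that the transition state would be central does not hold: this is an early transition state.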